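In `COC(=O)O[C:3]1=[CH:5][C@H:7](C)[S:2](=O)(=O)[CH2:8]1>>COC(=O)O[C:3](/[CH:5]=[CH:7]/C)=[CH2:8].O=[S:2]=O` the bonds to be broken are C7-S2 and C8-S2. No bond forms between atoms that start apart. The remaining changes are changes of order among carbon atoms that stay bonded: C7-C5 rises to a double bond, C3-C8 rises to a double bond, and C5-C3 drops to a single bond.

The reactant `COC(=O)O[C:3]1=[CH:5][C@H:7](C)[S:2](=O)(=O)[CH2:8]1` is a five-membered ring of four carbon atoms and one sulfur atom. S2 is a sulfone sulfur: it carries two doubly bonded oxygen atoms and is joined to C7 and C8. Walking round the ring from S2, C8 is a methylene carbon, C3 is the alkene carbon that bears the methyl carbonate group through an oxygen atom, C5 is the alkene carbon with one hydrogen, and C7 bears a hydrogen and a methyl group and closes the ring back to S2. The ring's one double bond is C5-C3, and C3 and C5 are the two ring atoms with no bond to sulfur. Each of the two carbon atoms bonded to S2 stands next to one end of that double bond: C8 next to C3, C7 next to C5.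

Removing S2 leaves a chain of four carbon atoms, C8, C3, C5 and C7, in that order. Each end of the chain gives up its bond to sulfur and ends up doubly bonded to its neighbour, and the two middle atoms are left joined by a single bond. That chain is the diene `[CH2:8]=[C:3](/[CH:5]=[CH:7]/C)OC(=O)OC`, and S2 leaves with its two oxygen atoms as sulfur dioxide, `O=[S:2]=O`. C8 is now a terminal methylene carbon, the methyl carbonate group stays on C3, and none of that group's bonds is among those that change. C7 is the one stereocentre of the reactant as drawn; in the diene it is an alkene carbon with its methyl group, drawn trans to C3 across C7-C5. One molecule gives two in a single step. How high is the barrier to this loss of S2?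

Energies are electronic, at B3LYP-D3(BJ)/def2-SVP; the barrier is counted from the minimum at the reactant end of the path; each number in a solvent rests on single points at the gas-phase geometries and is set against the gas phase; 0.5 kcal/mol or less counts as about the same. The calculation finds a barrier of 19.2 kcal/mol in the gas phase for this extrusion. With the conductor-like model, acetonitrile lowers the barrier by 0.4 kcal/mol; toluene lowers it by 0.2 kcal/mol: both count as about the same as in the gas phase. With SMD, acetonitrile lowers the barrier by 0.5 kcal/mol; toluene lowers it by 0.3 kcal/mol: both count as about the same as in the gas phase. Which of the two continuum models is used, the conductor-like one or SMD, moves the barrier by no more than 0.5 kcal/mol for either solvent. By charge is meant the IAO charge. The labelled atoms are S2, C3, C5, C7 and C8, the five atoms of the drawn ring, and the bonds that change at them are C7-S2 and C8-S2, which break, C7-C5 and C3-C8, which rise to double bonds, and C5-C3, which drops to a single bond. Signs aside, the labelled atoms bear 0.60 e less charge at the transition state than at the reactant end of the path. In every 100 steps computed alike whose labelled atoms bear over 0.10 e less charge, signs aside, at the transition state, acetonitrile in the conductor-like model lowers the barrier in 31, raises it in 31 and leaves it about the same in 38: this step belongs to the 38 with about the same barrier; in SMD acetonitrile leaves this step's barrier about the same. This step's gas-phase barrier is better taken from ωB97M-V/def2-TZVP, which on the same geometries gives 32.3 kcal/mol.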